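Which bonds change when this selenium compound comes apart, and how high is the barrier?

Let us start with the groups around the reacting atoms in the step as drawn, `CCC[CH2:8][CH2:3][Se@:9](C)=[O:4]>>CCC[CH:8]=[CH2:3].C[Se:9][OH:4]`.

As drawn, from left to right, this step is a selenoxide syn elimination.

The reactant, `CCC[CH2:8][CH2:3][Se@:9](C)=[O:4]`, is a single molecule: a straight chain of five carbons with a selenium atom on its end carbon. That end carbon is C3, a methylene group joined to Se9 on one side and to C8 on the other. C8 is a methylene group as well. It carries the rest of the chain, a propyl group, and two hydrogens, one of which is named H8. Se9 carries three groups as drawn: C3, a methyl group, and O4, which is drawn with a double bond to selenium and bears no hydrogen. The drawing also marks a defined configuration at Se9. C8 and O4 are linked through C3 and Se9, so the five named atoms form one connected stretch of the molecule.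

Now read across the arrow. Two bonds break: H8-C8 and C3-Se9. One bond forms: H8-O4. C8-C3 rises to a double bond. One molecule gives two. The first is the alkene `[CH2:3]=[CH:8]CCC`, whose C8 now bears the propyl group and one hydrogen, and whose C3 is a methylene end. The second is `C[Se:9][OH:4]`, whose Se9 now bears the methyl group and a hydroxyl group made of O4 and the former H8, with the selenium-oxygen link drawn single.

Gas phase, electronic energies, barriers from the reactant at its lowest located minimum; the geometries come from B3LYP-D3(BJ)/def2-SVP.

17.6 kcal/mol at B3LYP/def2-SVP, 19.6 kcal/mol at B3LYP-D3(BJ)/def2-SVP: this step's barrier moves by +2.0 kcal/mol between the two.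

Its class, 62 steps computed alike, has a median of +0.7 kcal/mol for that change, with eight of ten from +0.1 kcal/mol to +1.1 kcal/mol: this step lies over the upper end of that span.

The barrier at B3LYP/def2-SVP with the class's median added came within 0.6 kcal/mol of the barrier at B3LYP-D3(BJ)/def2-SVP in eight of ten or more of these steps: allow for as much on a next step of the class.

For this step the sum is 18.3 kcal/mol and the barrier at B3LYP-D3(BJ)/def2-SVP 19.6 kcal/mol: 1.3 kcal/mol apart, outside the allowance; taken as it is, the barrier at B3LYP/def2-SVP misses that at B3LYP-D3(BJ)/def2-SVP by 2.0 kcal/mol; this step is itself among the 62 steps counted.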